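For the step `C/[N:7]=[CH:6]/[O:5][c:9]1ccc(-c2ccccc2)cn1>>C[N:7]([CH:6]=[O:5])[c:9]1ccc(-c2ccccc2)cn1`, which bonds have to be made and broken, and what does its barrier say for a next step of its class?

The step drawn here, read from left to right, is a Chapman rearrangement.

C9-N7 has to form and C9-O5 has to break, while O5-C6 rises to a double bond and C6-N7 drops to a single bond. The reactant `C/[N:7]=[CH:6]/[O:5][c:9]1ccc(-c2ccccc2)cn1` is an imidate built on a substituted pyridine. The ring is a pyridine, six atoms with one nitrogen among them. C9 is a carbon of this ring and stands directly next to the ring nitrogen. Its one substituent in the reactant is O5. O5 is bonded in turn to C6, which bears one hydrogen and is double-bonded to N7, and N7 carries a methyl group. A phenyl group stands on the ring carbon across the ring from C9, joined by a single bond, and lies outside the reacting atoms. O5 and N7 are both bonded to C6, so C9 changes its partner between two atoms that share one neighbour. Reactant and product are isomers, with the same atoms on each side. The product `C[N:7]([CH:6]=[O:5])[c:9]1ccc(-c2ccccc2)cn1` is a formamide. New in it is the bond from the ring carbon C9 to N7, so that N7 now bears the methyl group, C6 and the pyridine ring, and C6 bears its hydrogen and a double bond to O5. The phenyl group and the ring keep all their own bonds.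

Both barriers are electronic energies in the gas phase, counted from the reactant at its lowest located minimum, on geometries from B3LYP-D3(BJ)/def2-SVP. Between B3LYP-D3(BJ)/def2-SVP and B3LYP-D3(BJ)/def2-TZVP this step's barrier moves by -0.6 kcal/mol: from 39.9 kcal/mol to 39.3 kcal/mol. In its class, 117 steps computed alike, the same change comes to -0.5 kcal/mol in the median and to between -1.8 kcal/mol and +0.1 kcal/mol in eight of ten: this step lies inside that span. The class's median move, -0.5 kcal/mol, is small: what counts on a next step of this class computed alike is the allowance: the barrier at B3LYP-D3(BJ)/def2-SVP with the median added came within 1.3 kcal/mol of the barrier at B3LYP-D3(BJ)/def2-TZVP in eight of ten or more of these steps. On this step itself 39.9 kcal/mol with the median added gives 39.4 kcal/mol, 0.1 kcal/mol from the 39.3 kcal/mol at B3LYP-D3(BJ)/def2-TZVP: within that allowance; with nothing added the two barriers lie 0.6 kcal/mol apart; this step is itself among the 117 steps counted.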